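The azide `C=C[N:6]=[N+:7]=[N-:2]` carries a vinyl group on N6, and N2 is its free end. The alkene `C/[CH:4]=[CH:9]/CO` has a methyl group on C4 and a hydroxymethyl group on C9. The step as drawn is `C=C[N:6]=[N+:7]=[N-:2].C/[CH:4]=[CH:9]/CO>>C=C[N:6]1[N:7]=[N:2][C@@H:4](C)[C@@H:9]1CO`. The step drawn here, read from left to right, is a 1,3-dipolar cycloaddition of an azide to an alkene. N6-C9 and N2-C4 form and close a ring of five atoms. N6-N7 drops to a single bond, and C9-C4 drops to a single bond.

The forecaster reasoned that an alkene with only these two groups would leave the azide without strong polarization toward either end. It reasoned that neither frontier-orbital pathway would be especially favorable. It expected the methyl and hydroxymethyl groups to slow the approach at the forming bonds. It expected the vinyl group to stabilize the azide slightly in its ground state and to cost a little in the barrier. For the reaction energy, the forecaster reasoned that two pi bonds would give way to two new sigma bonds. It expected a downhill step, tempered by the weak nitrogen-nitrogen double bond left in the ring.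

The level is ωB97M-V/def2-TZVP//B3LYP-D3(BJ)/def2-SVP in the gas phase, the energies are given in electronic energy and a barrier is counted from the separated molecules, unless something else is named. In bare electronic energy the calculation finds a 20.1 kcal/mol barrier in electronic energy above the separated molecules at ωB97M-V/def2-TZVP//B3LYP-D3(BJ)/def2-SVP in the gas phase. The blind forecast of 22.0 kcal/mol for the barrier in electronic energy above the separated molecules at ωB97M-V/def2-TZVP//B3LYP-D3(BJ)/def2-SVP in the gas phase turned out 1.9 kcal/mol too high, which counts as a hit. Zero-point energy enters next, with a 21.1 kcal/mol barrier in electronic energy with zero-point energy above the separated molecules at ωB97M-V/def2-TZVP//B3LYP-D3(BJ)/def2-SVP in the gas phase. The enthalpy of activation is the difference in enthalpy between the saddle point and the starting point, with zero-point and thermal energy added to the electronic energy. On that scale the saddle point stands at a 20.7 kcal/mol barrier in enthalpy above the separated molecules at ωB97M-V/def2-TZVP//B3LYP-D3(BJ)/def2-SVP in the gas phase. Free energy then brings a 33.1 kcal/mol barrier in free energy (harmonic, 1 atm) above the separated molecules at ωB97M-V/def2-TZVP//B3LYP-D3(BJ)/def2-SVP in the gas phase. Grimme's treatment of the low modes gives a 33.9 kcal/mol barrier in free energy (low modes after Grimme, 1 atm) above the separated molecules at ωB97M-V/def2-TZVP//B3LYP-D3(BJ)/def2-SVP in the gas phase. The molar standard state gives a 31.3 kcal/mol barrier in free energy (harmonic, 1 M) above the separated molecules at ωB97M-V/def2-TZVP//B3LYP-D3(BJ)/def2-SVP in the gas phase. With low modes after Grimme, that standard state gives a 32.0 kcal/mol barrier in free energy (low modes after Grimme, 1 M) above the separated molecules at ωB97M-V/def2-TZVP//B3LYP-D3(BJ)/def2-SVP in the gas phase.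

From where is the barrier counted? Two partners offer two starting points: the separated molecules and the complex that they form. Counted from the complex of the two partners the barrier in electronic energy at B3LYP-D3(BJ)/def2-SVP in the gas phase is 4.7 kcal/mol higher than counted from the separated molecules. Keep basis-set superposition in mind: with a double-zeta basis, partners that sit close use each other's basis functions, so the complex and the saddle point both come out a few kcal/mol too low relative to the separated molecules. The complex now serves as the zero. Counted from it, the calculation has a 24.2 kcal/mol barrier in electronic energy above the complex of the two partners at ωB97M-V/def2-TZVP//B3LYP-D3(BJ)/def2-SVP in the gas phase. Enthalpy gives a 23.4 kcal/mol barrier in enthalpy above the complex of the two partners at ωB97M-V/def2-TZVP//B3LYP-D3(BJ)/def2-SVP in the gas phase. The free energy of that count comes to a 26.3 kcal/mol barrier in free energy (low modes after Grimme, 1 M) above the complex of the two partners at ωB97M-V/def2-TZVP//B3LYP-D3(BJ)/def2-SVP in the gas phase.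

The path ends with a reaction energy of -26.9 kcal/mol in electronic energy between the minima at the two ends of the path at ωB97M-V/def2-TZVP//B3LYP-D3(BJ)/def2-SVP in the gas phase. Its two ends also show a reaction energy of -23.4 kcal/mol in electronic energy between the minima at the two ends of the path at B3LYP-D3(BJ)/def2-SVP in the gas phase. The two sides show a reaction energy of -36.2 kcal/mol in electronic energy between the separate, relaxed molecules of the two sides at ωB97M-V/def2-TZVP//B3LYP-D3(BJ)/def2-SVP in the gas phase. The blind forecast of -31.0 kcal/mol for the reaction energy in electronic energy between the separate, relaxed molecules of the two sides at ωB97M-V/def2-TZVP//B3LYP-D3(BJ)/def2-SVP in the gas phase turned out 5.2 kcal/mol too high.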